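A: Begin at the reactant end, with every bond still as drawn. The molecule is `[H]/N=C(\C#N)[NH:7][CH2:1][CH3:5]`. N7 carries an ethyl group: C1 is bonded to N7, to the methyl carbon C5 and to H1.

B: And on the other side of N7?

A: The carbon that bears the imine nitrogen and the cyano group. That part is drawn the same in reactant and product.

B: What comes out, then?

A: Two species, `[H]/N=C(\C#N)[NH+:7]=[CH-:1]` and methane, `[CH4:5]`. The whole change reads `[H]/N=C(\C#N)[NH:7][CH2:1][CH3:5]>>[H]/N=C(\C#N)[NH+:7]=[CH-:1].[CH4:5]`.

B: So methane is cut out of the ethyl group. Which bonds does that take?

A: Three as drawn. C5-C1 breaks. C1-H1 breaks. C5-H1 forms. H1 passes from C1 to the neighbouring methyl carbon, and the methyl group leaves with it.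

B: C1, C5 and H1 are the only atoms in that exchange.

A: Yes, the reacting atoms form a ring of three atoms at the transition state. C1 stays on N7, and the drawn product shows a double bond there, with a positive formal charge on N7 and a negative one on C1.

B: Then my questions. Where along the path does the transition state lie? How high is it? Where do the three bonds stand there? And is there any stop on the way?

A: Two conventions are needed for that. For the bonds, by bond order is meant the Wiberg bond order in the IAO basis. For the energies, what follows is electronic energy at B3LYP-D3(BJ)/def2-SVP in the gas phase wherever nothing else is named, with each barrier counted from the minimum at the reactant end of the path.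

B: Take the stop on the way.

A: The calculation finds that the path has a single stage.

B: Now the top. I want to look at H1 between its two carbons, and at the distance from C1 to the methyl carbon.

A: The calculation finds that at 38% of the stretch of the path in which the bonds change the electronic energy at B3LYP-D3(BJ)/def2-SVP in the gas phase is 85.8 kcal/mol above the minimum at the reactant end of the path, with C5-H1 at 1.36 Å (bond order 0.38), C1-H1 at 1.24 Å (0.56), C5-C1 at 2.30 Å (0.50).

B: Is that point the saddle itself?

A: It is; the transition state comes at 38% of the stretch of the path in which the bonds change. As for its character, judged by how far the bond changes have come, the transition state is central.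

B: So the climb is that energy. Name it as a barrier, and give me the second level beside it.

A: The calculation gives an 85.8 kcal/mol barrier in electronic energy above the minimum at the reactant end of the path at B3LYP-D3(BJ)/def2-SVP in the gas phase. On the same geometries it gives an 89.8 kcal/mol barrier in electronic energy above the minimum at the reactant end of the path at ωB97M-V/def2-TZVP//B3LYP-D3(BJ)/def2-SVP in the gas phase.

B: How does each of the three bonds move through its own change?

A: For the carbon-carbon bond, C5-C1 reaches half of its change at 37% of the stretch of the path in which the bonds change. For the two bonds to H1, C1-H1 reaches half of its change at 41% of that stretch, and C5-H1 reaches half of its change at 42% of that stretch.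

B: I will leave those three values as they stand. What remains is the product end. There I want to see whether methane is complete, how distant its carbon is from C1, and where the energy stands.

A: Look at the former H1 on C5 and at the two contacts to C1 that methane leaves; the calculation finds that at 99% of the stretch of the path in which the bonds change the electronic energy at B3LYP-D3(BJ)/def2-SVP in the gas phase is 74.5 kcal/mol above the minimum at the reactant end of the path, with C5-H1 at 1.10 Å (bond order 0.91), C1-H1 at 2.02 Å (0.06), C5-C1 at 2.86 Å (0.05).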